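`COC(=O)c1ccc([C:2]2=[CH:7][C@@H:5]3O[C@H:1]2[CH:3]=[CH:4]3)cc1`

Before anything is claimed about this molecule, what do the drawn atoms actually carry? C2 holds a benzene ring, and that ring has a methyl ester group on the carbon opposite C2. C2 is doubly bonded to C7, which holds only a hydrogen. C1 and C5 are the two bridgeheads: each holds a hydrogen and the bridging oxygen, C1 is joined to C2, and C5 is joined to C7. Between the bridgeheads runs a second carbon bridge, C3 and C4, doubly bonded to each other and each with one hydrogen. The ester-bearing ring therefore stands on one alkene only, the one of C2 and C7.

The reaction as drawn is `COC(=O)c1ccc([C:2]2=[CH:7][C@@H:5]3O[C@H:1]2[CH:3]=[CH:4]3)cc1>>COC(=O)c1ccc(-[c:2]2[cH:7][cH:5]o[cH:1]2)cc1.[CH:4]#[CH:3]`. As drawn, from left to right, this step is a retro-Diels-Alder loss of an alkyne from a 7-oxanorbornadiene to a furan.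

What must change? Two bonds break, C5-C4 and C1-C3. C3-C4 becomes the triple bond of acetylene, which leaves as a molecule of its own. The carbons C1, C2, C7 and C5 stay in one ring with the bridging oxygen, and neither carbon-oxygen bond breaks. C5-C7, C2-C1 and C7-C2 lie in the ring that becomes the furan, and the aryl group stays on C2.

What could one say from these structures alone? The forecaster reasoned that making the furan and freeing the cage should offset the cost of the triple bond. It expected a barrier clearly lower than for a reaction that merely returns a simple diene. It expected one continuous stage with no intermediate. The forecaster reasoned that radical or charge character building at C5 could spread through C7 to C2, where the aryl ring and its ester group should help. A stretch of C1-C3 was thought to put the aryl group on the central position of the allylic fragment, which should help much less. The forecaster concluded that C5-C4 would run ahead of C1-C3 within the same transition state. The forecaster reasoned that the gain from the furan would come only once both bonds were nearly gone. It expected a central transition state.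

That is a chain of reasoning, and each link needs a number. A drawing says nothing of heights, so the questions go to the calculation, and its conventions have to be settled for that. Energies are given in electronic energy at B3LYP-D3(BJ)/def2-SVP in the gas phase, unless something else is named, and a barrier is counted from the minimum at the reactant end of the path. Also, the bond orders are of Wiberg's kind, in the IAO basis.

The bonds to watch are C5-C4 and C1-C3. How long are they on the climb? 23% into the stretch of the path in which the bonds change, the electronic energy at B3LYP-D3(BJ)/def2-SVP in the gas phase stands at 22.8 kcal/mol above the minimum at the reactant end of the path; C5-C4 is 1.95 Å long (bond order 0.72), C1-C3 is 1.78 Å long (0.80).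

How high does the path go? The calculation gives a 36.9 kcal/mol barrier in electronic energy above the minimum at the reactant end of the path at B3LYP-D3(BJ)/def2-SVP in the gas phase. Beside it stands a 41.6 kcal/mol barrier in electronic energy above the minimum at the reactant end of the path at ωB97M-V/def2-TZVP//B3LYP-D3(BJ)/def2-SVP in the gas phase. The blind forecast of 34.0 kcal/mol for the barrier in electronic energy above the minimum at the reactant end of the path at B3LYP-D3(BJ)/def2-SVP in the gas phase lies 2.9 kcal/mol under the calculated value.

Where on the path does that top lie? The transition state comes at 52% of the stretch of the path in which the bonds change. What do the two bonds look like at that point? 52% into the stretch of the path in which the bonds change, the electronic energy at B3LYP-D3(BJ)/def2-SVP in the gas phase stands at 36.9 kcal/mol above the minimum at the reactant end of the path; C5-C4 is 2.24 Å long (bond order 0.35), C1-C3 is 2.08 Å long (0.42). The blind forecast that the transition state would be central holds: judged by how far the bond changes have come, the transition state is central.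

Do the two bonds change together or one after the other? C5-C4 reaches half of its change at 43% of the stretch of the path in which the bonds change, and C1-C3 reaches half of its change at 48% of that stretch. On the sequence of the two: the blind forecast that C5-C4 would change before C1-C3 along the path has the numbers leaning in its favour: they put C5-C4 ahead, though not by enough on every measure for a firm call.

Does the path pass one top, or does it stop somewhere on the way? The forecast that the path would run in one stage holds: the path has a single stage.

How do C5-C4 and C1-C3 stand at the far edge of the stretch? 99% into the stretch of the path in which the bonds change, the electronic energy at B3LYP-D3(BJ)/def2-SVP in the gas phase stands at 21.2 kcal/mol above the minimum at the reactant end of the path; C5-C4 is 2.67 Å long (bond order 0.05), C1-C3 is 2.59 Å long (0.05). The point at 99% of that stretch is not the path's end: its energy stands 9.7 kcal/mol above the minimum at the product end of the path. The step has a reaction energy of 11.5 kcal/mol in electronic energy between the minima at the two ends of the path at B3LYP-D3(BJ)/def2-SVP in the gas phase.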